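`COC(=O)C[N+:8](=[CH2:3])[O-:5].CC[C:4](C)=[CH2:7]`

Start with what is drawn and trust nothing else. On the partner with the ester group, N8 carries a formal positive charge and O5 a formal negative one. C3 is a methylene end, double-bonded to N8, and the third group on N8 is a methylene carrying the methyl ester group. On the other partner, C7 is a methylene end, double-bonded to C4. C4 bears a methyl group and an ethyl group, and it has no hydrogen at all. The step as drawn is `COC(=O)C[N+:8](=[CH2:3])[O-:5].CC[C:4](C)=[CH2:7]>>CC[C@:4]1(C)[O:5][N:8](CC(=O)OC)[CH2:3][CH2:7]1`. As drawn, from left to right, this step is a 1,3-dipolar cycloaddition of a nitrone to an alkene.

What must change can be read from the two sides of that arrow. Two bonds form: C3-C7 and O5-C4. C3-N8 drops to a single bond, and C7-C4 drops to a single bond. The product holds a ring of five atoms, with one oxygen and one nitrogen in it. The methyl and ethyl groups stay on C4, which ends up bonded to O5, and the chain with the ester group stays on N8. The drawing gives no energy and no distance, and neither can be taken on trust, so both have to come from the calculation.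

For all that comes next, unless the sentence names something else, read every energy as electronic energy at B3LYP-D3(BJ)/def2-SVP in the gas phase and every barrier as measured from the complex of the two partners. Bond orders are Wiberg bond orders in the IAO basis and charges are IAO charges. The path runs in one stage. The calculation treats the exo transition state, with the methyl group as the reference group.

Where on that path does the transition state stand? The transition state lies at 44% of the stretch of the path in which the bonds change. What do C3-C7 and O5-C4 measure at that point? Once 44% of the stretch of the path in which the bonds change lies behind, the electronic energy at B3LYP-D3(BJ)/def2-SVP in the gas phase has come to 12.4 kcal/mol above the complex of the two partners; C3-C7 measures 2.17 Å (bond order 0.39), O5-C4 measures 2.22 Å (0.27). How far have the two forming bonds come there, judged by bond order? The two forming bonds have made 34% of their change in bond order at the transition state, on average: by that measure (under 40% early, over 60% late) it is early; where it lies on the way, in per cent of the stretch, is another measure.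

How high is the barrier, then? The calculation gives a 12.4 kcal/mol barrier above the complex of the two partners, in electronic energy at B3LYP-D3(BJ)/def2-SVP in the gas phase, and a 16.5 kcal/mol barrier above the complex of the two partners, in electronic energy at ωB97M-V/def2-TZVP//B3LYP-D3(BJ)/def2-SVP in the gas phase stands beside it.

And what do C3-C7 and O5-C4 measure close to the end of the stretch? Once 99% of the stretch of the path in which the bonds change lies behind, the electronic energy at B3LYP-D3(BJ)/def2-SVP in the gas phase has come to 21.2 kcal/mol below the complex of the two partners; C3-C7 measures 1.56 Å (bond order 0.97), O5-C4 measures 1.61 Å (0.82). From the point at 99% of that stretch the energy has 6.8 kcal/mol yet to fall to the minimum at the product end of the path. The step has a reaction energy of -28.0 kcal/mol between the minima at the two ends of the path, in electronic energy at B3LYP-D3(BJ)/def2-SVP in the gas phase.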